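Student: What happens to each atom when this boron enolate and formaldehyde become one molecule?

Tutor: Let us read the groups at the reacting atoms off the drawing, `C/[CH:9]=[CH:3]\[O:2][B:8](C)C.[CH2:4]=[O:1]>>C[C@@H:9]([CH:3]=[O:2])[CH2:4][O:1][B:8](C)C`. The step drawn here, read from left to right, is an aldol addition of a boron enolate to an aldehyde over a ring of six in which boron passes from the enolate's oxygen to the aldehyde's. On the enolate, a methyl group sits on C9, the end of the carbon-carbon double bond away from oxygen. Next to it stands C3, which bears O2, and O2 bears B8, a boron with two methyl groups. In formaldehyde, C4 carries two hydrogens and is double-bonded to O1. The right side holds a single molecule, `C[B:8](C)[O:1][CH2:4][C@@H:9](C)[CH:3]=[O:2]`: an aldehyde, with C3 and O2 as its aldehyde group, and a boron-bearing oxygen, O1, on the new carbon branch. Between the two sides, C9-C4 forms, B8-O1 forms, and O2-B8 breaks. Meanwhile, C3-O2 rises to a double bond, C9-C3 drops to a single bond, and O1-C4 drops to a single bond. C9 is a stereocentre in the product, drawn as one configuration. A single level serves throughout, B3LYP-D3(BJ)/def2-SVP in the gas phase, for geometries and harmonic frequencies too; throughout this class two molecules become one; both reaction energies are differences between the separate, relaxed molecules of the two sides, product side less reactant side. This step has an electronic reaction energy of -31.3 kcal/mol; with zero-point energy it stands at -27.0 kcal/mol: a correction of +4.3 kcal/mol. Every vibration keeps some energy even at absolute zero, its zero-point energy; one molecule made from two has more vibrations than the two had together. Over all 22,029 computed steps in which two molecules become one, whatever their class, none larger than 28 non-hydrogen atoms, the correction has a median of +4.5 kcal/mol, and four in five lie between +3.4 kcal/mol and +5.6 kcal/mol; without a class to go by, the estimate is the electronic reaction energy plus 4.5 kcal/mol, give or take 1.1 kcal/mol. That margin comes from the classes counted, most of them cycloadditions, and holds less often outside them. Within the class, over 54 counted steps, the correction has its median at +4.2 kcal/mol; +3.5 kcal/mol to +4.8 kcal/mol holds four of five; the step told here stands inside that range. For a further step of the class: add 4.2 kcal/mol to its electronic reaction energy to obtain the one with zero-point energy; margin 0.7 kcal/mol, that range's farthest reach from its median; it is the correction's spread that the margin measures: how accurate the reaction energy is at this level is another matter. Here the rule by the count of molecules yields -26.8 kcal/mol and the calculation -27.0 kcal/mol: a gap of 0.2 kcal/mol, inside that rule's margin of 1.1 kcal/mol. By the class's median, -31.3 kcal/mol plus 4.2 kcal/mol, the estimate for this step is -27.1 kcal/mol: a gap of 0.1 kcal/mol to the computed -27.0 kcal/mol, inside the class's margin of 0.7 kcal/mol; on this step the class's rule is the closer of the two.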